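`[cH:4]1cccc2[c:8]1[n:6]([n:5]n2)-[c:3]1[c:1]([F:9])cc(N2C[C@@H](OC2=O)C/N=C(\S)OCC(F)(F)F)c[cH:7]1`

Walk it from the tail. A trifluoroethyl group sits on an oxygen, and that oxygen sits on a carbon that also bears a sulfur and a double bond to nitrogen. A methylene joins that nitrogen to the oxazolidinone ring, whose ring nitrogen carries a fluorinated phenyl ring. Across that phenyl ring, C3 is bonded to N6 of a benzotriazole, and that bond, N6-C3, is the moving part. What happens here is a turn about the bond linking two aromatic rings, by way of the flat form. Of the four atoms beside the axis, C1 bears a fluorine, C7 bears a hydrogen, C8 belongs to a fused ring and N5 is bare. Going through the plane brings C8 past C7 and N5 past C1. Behind both geometries and energies stands the neural network potential OrbMol v2.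

The forecaster, seeing only the drawing, took this passage to be the worse of the two flat routes, with an unfavourable contact on each edge. On one edge the peri hydrogen H4 was pushed against the ortho hydrogen H7, a clash that the outward splay of the triazole ring's substituents eased only in part, given the rigid benzo ring. On the other edge N5 aimed its lone pair at F9, which brought little bulk but a real repulsion between two electron-rich atoms, with no attraction to offset it. Conjugation between the rings was credited with some stabilisation of the flat form, though not much, as the nitrogen lone pair was already committed to the aromatic triazole. The forecaster started from a plain phenyl analogue and let the ortho fluorine open the twist further, which gave a shallow minimum. The barrier was then built by adding the hydrogen clash and lost relaxation to the fluorine-nitrogen term, and the distant side chain was left out of it.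

Now the calculation, geometry first. How far does the benzotriazole turn on its way through? The twist about N6-C3 is about 60° in the first minimum, 0° at the saddle point and about 60° in the second minimum. The guess for the twist at the start, 50°, lay about 10° too narrow. What happens to the bond itself and the angle beside it? N6-C3 moves from 1.41 Å through 1.42 Å in the transition structure to 1.41 Å. At the saddle point the angle C8-N6-C3 comes to 132°; it is 129° in the first minimum and 129° in the second minimum. The torsion angle C8-N6-C3-C1 measures 180° in the transition structure. Next, the two edges at the top of the path. Where C8 passes C7, H4···H7 closes to 1.81 Å at the saddle. On the edge where N5 faces C1, the closest contact at the transition state is N5···F9 at 2.59 Å. The potential was trained to match ωB97M-V with def2-TZVPD. Energies next. The measure is gas-phase electronic energy, from the starting minimum. How much does the journey cost? The molecule pays a climb of 6.2 kcal/mol to the saddle point. A single starting conformer lies behind the barrier. The guess for the barrier, 3.9 kcal/mol, lay 2.3 kcal/mol too low. And how do the two ends compare? The end minus the start is 0.2 kcal/mol, too little to call one the lower. One last note for the file. Only this passage was computed, not the one that brings C8 past C1.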